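Look first at what hangs on the reacting carbons. The diene `[CH2:9]=[CH:8]/[CH:7]=[CH:4]/OC` carries a methoxy group on C4, while its other end, C9, is a plain methylene. The alkene `CO/[CH:5]=[CH:3]/[N+](=O)[O-]` has a nitro group on C3 and a methoxy group on C5. In the product `CO[C@H]1C=CC[C@H](OC)[C@H]1[N+](=O)[O-]` all three groups sit on saturated ring carbons.

Which bonds must change? C9-C5 forms and C4-C3 forms. C8-C7 rises to a double bond. C9-C8 drops to a single bond, C7-C4 drops to a single bond, and C5-C3 drops to a single bond. At the transition state the reacting atoms make a ring of six, and the path treated here is the endo one.

How high would you put the climb with no computer at hand? The forecaster reasoned that a methoxy diene meeting a nitro alkene should cross more easily than an unsubstituted pair. It thought that the methoxy group on C5 should feed into the nitroalkene and make it less eager to react. For the reaction energy, the forecaster argued that trading two pi bonds for two sigma bonds should release much energy. It expected the product to give up the conjugation of both partners, so the release should be less than for a bare cycloaddition.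

Now you need a convention: barriers are counted from the separated molecules; unless something else is named they are given in electronic energy, in the gas phase, at ωB97M-V/def2-TZVP//B3LYP-D3(BJ)/def2-SVP. For this saddle point the calculation gives a 17.4 kcal/mol barrier in electronic energy above the separated molecules at ωB97M-V/def2-TZVP//B3LYP-D3(BJ)/def2-SVP in the gas phase. On that number, the blind forecast of 17.0 kcal/mol for the barrier in electronic energy above the separated molecules at ωB97M-V/def2-TZVP//B3LYP-D3(BJ)/def2-SVP in the gas phase lies 0.4 kcal/mol under the calculated value and counts as a hit. The whole step comes with a reaction energy of -38.7 kcal/mol in electronic energy between the separate, relaxed molecules of the two sides at ωB97M-V/def2-TZVP//B3LYP-D3(BJ)/def2-SVP in the gas phase. The blind forecast of -30.0 kcal/mol for the reaction energy in electronic energy between the separate, relaxed molecules of the two sides at ωB97M-V/def2-TZVP//B3LYP-D3(BJ)/def2-SVP in the gas phase lies 8.7 kcal/mol over the calculated value.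

From where else can you count? The two partners form a complex on the way in, and from that zero you find a 19.7 kcal/mol barrier in electronic energy above the complex of the two partners at ωB97M-V/def2-TZVP//B3LYP-D3(BJ)/def2-SVP in the gas phase. At the level of the geometries, counted from the complex of the two partners the barrier in electronic energy at B3LYP-D3(BJ)/def2-SVP in the gas phase is 5.3 kcal/mol higher than counted from the separated molecules. The depth of the complex is no sharp number here: in a double-zeta basis close partners borrow each other's basis functions, and that lowers both the complex and the transition state by a few kcal/mol against the separated molecules.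

What do other levels make of the same geometries? Side by side, keeping the structures of the saddle point and of the minima on both sides as B3LYP-D3(BJ)/def2-SVP gave them, the barrier in electronic energy above the separated molecules in the gas phase is 10.4 kcal/mol at B3LYP-D3(BJ)/def2-SVP, 13.9 kcal/mol at M06-2X/6-311+G(d,p), 12.7 kcal/mol at M06-2X/6-31G(d), 9.0 kcal/mol at PBE0-D3(BJ)/def2-SVP and 17.4 kcal/mol at ωB97M-V/def2-TZVP. Against the geometry's own level, in electronic energy in the gas phase, the change from B3LYP-D3(BJ)/def2-SVP to M06-2X/6-311+G(d,p)//B3LYP-D3(BJ)/def2-SVP raises the barrier, counted from the separated molecules, by 3.5 kcal/mol. With the other basis, in electronic energy in the gas phase, the change from B3LYP-D3(BJ)/def2-SVP to M06-2X/6-31G(d)//B3LYP-D3(BJ)/def2-SVP raises the barrier, counted from the separated molecules, by 2.3 kcal/mol. For the remaining functional, in electronic energy in the gas phase, the change from B3LYP-D3(BJ)/def2-SVP to PBE0-D3(BJ)/def2-SVP//B3LYP-D3(BJ)/def2-SVP lowers the barrier, counted from the separated molecules, by 1.5 kcal/mol.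

And a medium around the molecules? Taking acetonitrile, going from the gas phase to the SMD (solvation model based on density) continuum model of acetonitrile at B3LYP-D3(BJ)/def2-SVP, in electronic energy, moves the barrier, counted from the separated molecules, by 0.2 kcal/mol, which counts as about the same. Taking toluene, going from the gas phase to the SMD (solvation model based on density) continuum model of toluene at B3LYP-D3(BJ)/def2-SVP, in electronic energy, moves the barrier, counted from the separated molecules, by 0.5 kcal/mol, which counts as about the same.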